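`C[N+:3]([B-:5](F)(F)[CH2:1][C:4](c1cc(F)cc(F)c1)=[CH2:2])=[CH2:9]>>C[N:3]([B:5](F)F)[CH2:9][CH2:2][C:4](c1cc(F)cc(F)c1)=[CH2:1]`

`C[N+:3]([B-:5](F)(F)[CH2:1][C:4](c1ccco1)=[CH2:2])=[CH2:9]>>C[N:3]([B:5](F)F)[CH2:9][CH2:2][C:4](c1ccco1)=[CH2:1]`

The two reactions shown share their class: either one, taken from left to right as drawn, is a transfer of the allyl group from boron to the imine carbon within the adduct of an allylborane with an imine, over a ring of six, giving an aminoborane.

The single change between the two structures: the group on C4 is a 3,5-difluorophenyl ring in the 3,5-difluorophenyl member and a 2-furyl ring in the 2-furyl member. The first is a ring of six carbons with fluorine on two ring positions, and the second is a ring of five atoms with one oxygen, joined through the carbon next to that oxygen.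

Left-hand side, in either member: one molecule with a positive charge on N3 and a negative charge on B5. The atoms C9, N3, B5, C1, C4 and C2 make an open chain, with double bonds at N3-C9 and C2-C4. Right-hand side: the product carries no formal charges, and the chain now runs B5, N3, C9, C2, C4, C1.

The new bond is C2-C9. C1-B5 is lost. N3-C9 drops to a single bond, C2-C4 drops to a single bond, and C4-C1 rises to a double bond. That leaves C1 as a terminal methylene on the right-hand side, with C9 and C2 as a pair of methylene links between N3 and C4.

On each side the changed group sits directly on C4, an atom whose bonds change. C1 and C2 are next to that atom, and C9, N3 and B5 are further off.

One definition serves both members: right-hand side less left-hand side, taken between the reactant and the product, each at its lowest located minimum; the level B3LYP-D3(BJ)/def2-SVP and electronic energy are common to the four reaction energies; lower means further towards the negative; at 1.0 kcal/mol or less apart, two reaction energies are too close to call; in the solvent model no structure is relaxed again: reactants and products stand as optimised in the gas phase.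

The 3,5-difluorophenyl member has a reaction energy of -24.6 kcal/mol in the gas phase, the 2-furyl member one of -23.4 kcal/mol; the difference comes to 1.2 kcal/mol, and the lower value belongs to the 3,5-difluorophenyl member.

Taken in a conductor-like polarizable continuum model of acetonitrile, the reaction energy is -18.5 kcal/mol in the 3,5-difluorophenyl member's case and -17.5 kcal/mol in the 2-furyl member's; with a difference of 1.0 kcal/mol no lower member is named.

The difference, the 2-furyl member's reaction energy less the 3,5-difluorophenyl member's, is itself a reaction energy: that of a formal exchange, the 2-furyl member's reaction run forwards and the 3,5-difluorophenyl member's run backwards.

The 3,5-difluorophenyl member's reaction energy shifts by +6.1 kcal/mol between the gas phase and the conductor-like model of acetonitrile; the 2-furyl member's shifts by +5.9 kcal/mol; the difference between the two changes by 0.2 kcal/mol, from +1.2 kcal/mol to +1.0 kcal/mol.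

For this class the count runs over 182 pairs, which draw on 134 reactions: 0.6 kcal/mol is the median size of a difference's change, 5.5 kcal/mol that of a reaction energy's shift; in eight pairs out of ten the change is 1.2 kcal/mol or less; ranking is possible in the gas phase for 102 pairs: in the conductor-like model of acetonitrile the ranking comes out the same in 86, opposite in none, too close to call in 16; the pairs counted for the class include this pair.

For one more pair from the class, take the difference as it stands in the gas phase and use that value in the conductor-like model of acetonitrile: eight pairs out of ten stay within 1.2 kcal/mol; the ranking is kept in 86 of 102 ranked pairs; for a single reaction energy the median shift is 5.5 kcal/mol: at least twice a difference's 0.6 kcal/mol; the 1.2 kcal/mol reflects how the differences scatter, not how accurate the continuum model is.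

In this pair the difference changes by 0.2 kcal/mol, within the rule's 1.2 kcal/mol; the ranking that can be given in the gas phase, with the 3,5-difluorophenyl member lower, is too close to call in the conductor-like model of acetonitrile.

How often such an estimate holds was counted on some computed cases of the class; for further cases it may hold less often.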